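In `C[c:4]1nc[cH:1][n:2][n:6]1.COC[C:9]#[CH:5]>>COC[c:9]1[c:4](C)nc[cH:1][cH:5]1.[N:2]#[N:6]`, the bonds to be made are C4-C9 and C1-C5, and the bonds to be broken are C4-N6 and N2-C1. As drawn, from left to right, this step is a Diels-Alder reaction of a triazine or pyridazine with an alkyne in which dinitrogen leaves in the same kinetic step. From the saddle point the path followed at this level leads down to the aromatic ring and dinitrogen and passes the bicyclic adduct's geometry without stopping at a minimum. The left side holds two molecules. One is a methyl-substituted triazine, a six-membered ring of three nitrogen atoms and three carbon atoms. The other is a terminal alkyne that carries a methoxymethyl group, an ether. In the triazine, C4 bears the methyl group and is bonded to N6, while C1 bears a hydrogen and is bonded to N2. N6 and N2 are adjacent ring nitrogens and bear no substituent. In the alkyne, C5 bears a hydrogen, and C9 bears the methylene carbon of the methoxymethyl group. The right side also holds two molecules. One is a pyridine, a six-membered ring with one nitrogen atom. Its neighbouring ring atoms C4 and C9 carry the methyl group and the methoxymethyl group, and C5 and C1 each carry a hydrogen. Its ring nitrogen is bonded to C4 and to an unlabelled ring carbon. The other molecule is dinitrogen, made up of N2 and N6. C9-C5, drawn as a triple bond in the alkyne, is a ring bond of the pyridine, and N2-N6, a ring bond of the triazine, is the triple bond of dinitrogen. By reaction energy is meant the difference between the separate, relaxed molecules of the two sides; the energies are electronic, in the gas phase; both levels are run on one set of geometries, from B3LYP-D3(BJ)/def2-SVP. This step's reaction energy reads -99.1 kcal/mol at B3LYP-D3(BJ)/def2-SVP and -100.3 kcal/mol at ωB97M-V/def2-TZVP; that is a shift of -1.2 kcal/mol. For this class (156 counted steps), the median shift is -2.1 kcal/mol, with eight of ten between -3.2 kcal/mol and -1.1 kcal/mol; this step, one of those counted, lies inside that span. On a further step of the class, the estimate of the reaction energy at ωB97M-V/def2-TZVP is the value at B3LYP-D3(BJ)/def2-SVP less 2.1 kcal/mol; the margin is 1.1 kcal/mol, as far as that span reaches from the median; the margin is on the shift between the two levels alone, not on how accurate either level is. Worked on this step, -99.1 kcal/mol less 2.1 kcal/mol makes -101.2 kcal/mol; the value computed at ωB97M-V/def2-TZVP is -100.3 kcal/mol, a gap of 0.9 kcal/mol, inside the margin.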